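`[CH:7]#[N+:6][CH2-:8].C[C:5]#[C:3]c1cccc(Cl)c1>>C[C:5]1=[C:3](c2cccc(Cl)c2)[CH2:8][N:6]=[CH:7]1`

`C[C:7]#[N+:6][CH2-:8].C[C:5]#[C:3]c1cccc(Cl)c1>>C[C:7]1=[N:6][CH2:8][C:3](c2cccc(Cl)c2)=[C:5]1C`

Each of the two reactions drawn here, read from left to right, is a 1,3-dipolar cycloaddition of a nitrile ylide to an alkyne.

The single change between the two structures lies in the nitrile ylide: C7 carries a hydrogen atom in the hydrogen member and a methyl group in the methyl member, and the rest of the two reactions is identical. In each ylide, C7 is triply bonded to N6, which bears the formal positive charge, and N6 is singly bonded to C8, a methylene end with the formal negative charge. The alkyne, shared by both members, has a methyl group on C5 and, on C3, a phenyl ring with a chlorine atom meta to the alkyne. For both members, two bonds form, C7-C5 and C8-C3, and no bond breaks. C5-C3 is a triple bond in the alkyne and a double bond in the product, and the link between C7 and N6 is likewise drawn triple on the left and double on the right. The varied group sits directly on C7, an atom that gains a bond. Each product is a five-membered ring with one nitrogen atom. Its ring atoms run C7, N6, C8, C3, C5, with C8 as the methylene carbon and the aryl group on C3.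

The barriers are told at B3LYP-D3(BJ)/def2-SVP, in the gas phase, all of them; both kinds of energy are asked on one set of geometries, optimised at B3LYP-D3(BJ)/def2-SVP, with the harmonic frequencies from there; for either member a barrier is the height above the separated molecules; gaps of 1.0 kcal/mol or less are left uncalled; for the free energies every molecule counts as an ideal gas at 1 atm and 298.15 K; the free energy, unlike the electronic energy, counts that two separate molecules give up free motion to reach one saddle point.

In electronic energy the barrier is 7.6 kcal/mol for the hydrogen member and 6.0 kcal/mol for the methyl member, a gap of 1.6 kcal/mol with the methyl member as the lower.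

In free energy one finds a barrier of 21.0 kcal/mol for the hydrogen member and of 18.6 kcal/mol for the methyl member, a gap of 2.4 kcal/mol with the methyl member as the lower.

The hydrogen member's barrier moves by +13.4 kcal/mol from electronic energy to free energy, the methyl member's by +12.6 kcal/mol: the gap (the methyl member's barrier less the hydrogen member's) goes from -1.6 kcal/mol to -2.4 kcal/mol and so moves by 0.8 kcal/mol.

With 136 pairs of 153 reactions of this class counted, the sizes of the moves have these medians: 12.6 kcal/mol for a barrier, 0.5 kcal/mol for a gap; for eight of ten gaps the move is 1.1 kcal/mol or less; the order that is called in electronic energy, in 99 pairs, stands in free energy in 86, is turned round in 1 and is too close to call in 12; this pair is among those counted.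

Where a further pair of the class comes in, take the gap in electronic energy as the estimate of the gap in free energy, usually to within 1.1 kcal/mol; a barrier by itself moves by 12.6 kcal/mol in the median, at least twice as far as a gap (0.5 kcal/mol); these numbers are on the change of the kind of energy alone, not on how true the harmonic treatment is.

Here the gap moves by 0.8 kcal/mol and so lies within the 1.1 kcal/mol that eight of ten keep; the pair's order holds: the methyl member has the lower barrier in electronic energy and in free energy.

How often such an estimate holds was counted on some computed cases of the class; for further cases it may hold less often.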